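`C/[C:5](C1OCCO1)=[S+:3]\[O-:9].C[C:7]#[C:8]Br`

How high is the barrier when this carbon-sulfur-oxygen unit adds across a bromoalkyne, and how far does it differ from one calculation to the next?

The bonds change in a ring of five reacting atoms at the saddle point, C5, S3, O9, C8 and C7, and here is the reaction as drawn: `C/[C:5](C1OCCO1)=[S+:3]\[O-:9].C[C:7]#[C:8]Br>>C[C@:5]1(C2OCCO2)[S:3][O:9][C:8](Br)=[C:7]1C`. Let us take the structures one at a time and read them slowly.

In the reactant `C/[C:5](=[S+:3]\[O-:9])C1OCCO1`, C5 carries a methyl group and a dioxolane ring. That dioxolane ring has two oxygens and three carbons, and it is drawn unchanged on both sides of the arrow. C5 is doubly bonded to S3, S3 carries a formal positive charge, and O9, singly bonded to S3, carries a formal negative charge. The two ends of this chain of three atoms are therefore C5 and O9. In the other reactant, `C[C:7]#[C:8]Br`, C7 and C8 are joined by a triple bond, C7 carries a methyl group, and C8 carries the bromine.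

Now, which end of the chain meets which carbon of the triple bond? The product answers that: `C[C:7]1=[C:8](Br)[O:9][S:3][C@:5]1(C)C1OCCO1`. There C5 is bonded to C7, and O9 is bonded to C8. Two bonds form in this step, C5-C7 and O9-C8. C5-S3 drops to a single bond, and C7-C8 becomes a double bond. S3 and O9 bear no formal charge as the product is drawn. C5 has three neighbours in the reactant and four in the product: its methyl group, the dioxolane carbon, S3 and C7. C8 holds its bromine and is also bonded to O9, and C7 holds its methyl group.

So how much energy does it take to reach that saddle point?

Each number in a solvent rests on single points at the gas-phase geometries, in electronic energy at B3LYP-D3(BJ)/def2-SVP, and is set against the gas phase; the barrier is counted from the complex of the two partners; up to 0.5 kcal/mol counts as about the same.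

The calculation finds a barrier of 24.2 kcal/mol in the gas phase for this step.

With the conductor-like model, acetonitrile raises the barrier by 0.8 kcal/mol; toluene raises it by 0.4 kcal/mol: the second counts as about the same as in the gas phase.

With SMD, acetonitrile raises the barrier by 0.1 kcal/mol; toluene raises it by 0.2 kcal/mol: both count as about the same as in the gas phase.

For acetonitrile SMD leaves the barrier 0.7 kcal/mol below the conductor-like model's, the larger of the two gaps between the models.

The charges are IAO charges.

The labelled atoms are the carbon C5, the sulfur S3 and the oxygen O9 of the one reactant and the alkyne carbons C7 and C8 of the other, and at them C5-C7 and O9-C8 form, C5-S3 drops to a single bond and C7-C8 becomes a double bond.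

At the transition state the labelled atoms bear 0.45 e less charge, signs aside, than at the reactant end of the path.

Of every 100 steps computed alike whose labelled atoms bear over 0.10 e less charge, signs aside, at the transition state, acetonitrile in the conductor-like model lowers the barrier in 31, leaves it about the same in 35 and raises it in 34: this step is one of the 34 with the higher barrier; in SMD acetonitrile leaves this step's barrier about the same. A basis as small as def2-SVP describes oxidised sulfur poorly. With the geometries unchanged, a better level, ωB97M-V/def2-TZVP, gives this step a gas-phase barrier of 31.9 kcal/mol.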